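Look at the atoms that react in `CS(=O)(=O)[N:2]=[N+:1]=[N-:7].FC(F)[C:8]#[CH:4]>>CS(=O)(=O)[n:2]1[n:1][n:7][cH:4][c:8]1C(F)F`. N2, one end of the azide, carries the methylsulfonyl group; N1 stands in the middle, and N7 at the other end carries no substituent. On the alkyne, C8 carries the difluoromethyl group and C4 carries only its hydrogen. Two new bonds must form, N2-C8 and N7-C4. The step drawn here, read from left to right, is a 1,3-dipolar cycloaddition of an azide to an alkyne.

We want the barrier of this step on the board, and the colleagues at the back will ask: how high is it, in which kind of energy, and counted from where? Does one saddle point carry one number, or several? We start by fixing our terms: unless something else is named, an energy here is an electronic energy at ωB97M-V/def2-TZVP on geometries from B3LYP-D3(BJ)/def2-SVP in the gas phase and a barrier is counted from the separated molecules. The calculation gives this saddle point a barrier of 17.5 kcal/mol above the separated molecules, in electronic energy at ωB97M-V/def2-TZVP//B3LYP-D3(BJ)/def2-SVP in the gas phase.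

Now we go through the kinds of energy, one at a time. With zero-point energy we have a barrier of 18.4 kcal/mol above the separated molecules, in electronic energy with zero-point energy at ωB97M-V/def2-TZVP//B3LYP-D3(BJ)/def2-SVP in the gas phase. Enthalpy brings us to a barrier of 17.9 kcal/mol above the separated molecules, in enthalpy at ωB97M-V/def2-TZVP//B3LYP-D3(BJ)/def2-SVP in the gas phase. Next on the board comes a barrier of 31.1 kcal/mol above the separated molecules, in free energy (harmonic, 1 atm) at ωB97M-V/def2-TZVP//B3LYP-D3(BJ)/def2-SVP in the gas phase. The treatment of low modes after Grimme places the entropy of each vibration between that of a harmonic oscillator and that of a free rotor, the closer to the rotor the softer the vibration, and it leaves zero-point energy and enthalpy harmonic. With that treatment we write a barrier of 31.8 kcal/mol above the separated molecules, in free energy (low modes after Grimme, 1 atm) at ωB97M-V/def2-TZVP//B3LYP-D3(BJ)/def2-SVP in the gas phase. Changing the standard state, the harmonic treatment gives a barrier of 29.2 kcal/mol above the separated molecules, in free energy (harmonic, 1 M) at ωB97M-V/def2-TZVP//B3LYP-D3(BJ)/def2-SVP in the gas phase. The low-mode treatment in that standard state gives a barrier of 29.9 kcal/mol above the separated molecules, in free energy (low modes after Grimme, 1 M) at ωB97M-V/def2-TZVP//B3LYP-D3(BJ)/def2-SVP in the gas phase.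

So far each count has begun at the separated molecules. The two partners can also form a complex, and that minimum at the reactant end of the path is a starting point of its own. Seen from there, the saddle point has a barrier of 22.8 kcal/mol above the complex of the two partners, in electronic energy at ωB97M-V/def2-TZVP//B3LYP-D3(BJ)/def2-SVP in the gas phase. The free-energy count from the same complex comes to a barrier of 24.1 kcal/mol above the complex of the two partners, in free energy (low modes after Grimme, 1 M) at ωB97M-V/def2-TZVP//B3LYP-D3(BJ)/def2-SVP in the gas phase. How far apart do the two starting points lie? Counted from the complex of the two partners the barrier in electronic energy at B3LYP-D3(BJ)/def2-SVP in the gas phase is 9.4 kcal/mol higher than counted from the separated molecules. The depth of the complex is no sharp number here: in a double-zeta basis close partners borrow each other's basis functions, and that lowers both the complex and the transition state by a few kcal/mol against the separated molecules.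

Where does the step lead? The path ends in the product `CS(=O)(=O)n1nncc1C(F)F`. We note a -61.5 kcal/mol reaction energy between the minima at the two ends of the path, in electronic energy at B3LYP-D3(BJ)/def2-SVP in the gas phase. We close on a -62.2 kcal/mol reaction energy between the minima at the two ends of the path, in electronic energy at ωB97M-V/def2-TZVP//B3LYP-D3(BJ)/def2-SVP in the gas phase.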